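Two bonds have to be made in `C[CH:1]=[N+:2]=[N-:3].FC(F)(F)[N:5]=[CH2:8]>>C[C@H:1]1[N:2]=[N:3][N:5](C(F)(F)F)[CH2:8]1`: C1-C8 and N3-N5. Nothing has to be broken outright: C1-N2 and C8-N5 each drop to a single bond, and the atoms of each pair stay joined.

The step drawn here, read from left to right, is a 1,3-dipolar cycloaddition of a diazo compound to an imine.

What are the two molecules? One, `C[CH:1]=[N+:2]=[N-:3]`, is diazoethane, with C1, N2 and N3 in a chain. C1 carries a methyl group and one hydrogen and is double-bonded to N2. N2 carries a formal positive charge and is double-bonded to N3, the terminal atom, which carries a formal negative charge. The other, `[CH2:8]=[N:5]C(F)(F)F`, is an imine with no formal charge: C8 is a methylene end, double-bonded to N5, and N5 carries a trifluoromethyl group.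

Which end meets which? C1 pairs with C8, the methylene end of the imine. The terminal N3 pairs with N5, the nitrogen that bears the trifluoromethyl group. N2 takes no new partner. The reverse pairing is not the step drawn here.

What shape do the reacting atoms take on the way? In the calculated transition state they form a ring of five atoms.

What is new in the product? `C[C@@H:1]1[CH2:8][N:5](C(F)(F)F)[N:3]=[N:2]1` holds a five-membered ring, closed by the new bonds C1-C8 and N3-N5, and it carries no formal charge. C1 now bears the methyl group, one hydrogen, N2 and C8, and is a stereocentre, drawn with one configuration. C8 is a ring methylene between C1 and N5, and N5 bears the trifluoromethyl group and three single bonds.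

Both barriers are electronic energies in the gas phase, counted from the separated molecules, on geometries from B3LYP-D3(BJ)/def2-SVP.

The barrier of this step: 9.0 kcal/mol at B3LYP/def2-SVP; 2.9 kcal/mol at B3LYP-D3(BJ)/def2-SVP; the move, -6.1 kcal/mol.

Eight of ten of the 46 steps of its class computed alike show a move between -10.2 kcal/mol and -6.5 kcal/mol, with a median of -8.5 kcal/mol: this step lies over the upper end of that span.

In eight of ten or more of these steps the class's median, added to the barrier at B3LYP/def2-SVP, gave the barrier at B3LYP-D3(BJ)/def2-SVP to within 2.0 kcal/mol: on a next step of the class computed alike allow for that much.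

On this step itself 9.0 kcal/mol with the median added gives 0.5 kcal/mol, 2.4 kcal/mol from the 2.9 kcal/mol at B3LYP-D3(BJ)/def2-SVP: outside that allowance; taken as it is, the barrier at B3LYP/def2-SVP misses that at B3LYP-D3(BJ)/def2-SVP by 6.1 kcal/mol; this step is itself among the 46 steps counted.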